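Start with what is drawn. The ketene `N#CC[C:2](CC#N)=[C:3]=O` carries two cyanomethyl groups on C2, and C2 is doubly bonded to C3, the carbon that holds the oxygen. The alkyne `C[C:5]#[CH:6]` is propyne: C5 bears a methyl group and C6 bears a hydrogen. Each carbon of the alkyne has to find a partner among C2 and C3, and there are two ways to pair them.

One way joins the substituted carbon to the carbonyl carbon: `N#CC[C:2](CC#N)=[C:3]=O.C[C:5]#[CH:6]>>C[C:5]1=[CH:6][C:2](CC#N)(CC#N)[C:3]1=O`. Here C3-C5 forms and C2-C6 forms, giving `CC1=CC(CC#N)(CC#N)C1=O`. The other way joins the unsubstituted carbon to the carbonyl carbon: `N#CC[C:2](CC#N)=[C:3]=O.C[C:5]#[CH:6]>>C[C:5]1=[CH:6][C:3](=O)[C:2]1(CC#N)CC#N`. Here C3-C6 forms and C2-C5 forms, giving `C[C:5]1=[CH:6][C:3](=O)[C:2]1(CC#N)CC#N`. Each product as drawn holds a four-membered ring with a carbonyl group in it. On both paths C2-C3 drops to a single bond, and C5-C6 goes from triple to double.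

The forecaster reasoned that the two cyanomethyl groups would make C3 an eager electrophile. The forecaster expected that the dominant contact would be between the nucleophilic end of the alkyne and C3. It reasoned that the methyl group would stabilize positive character at C5. The forecaster argued that C6 should attack C3 and that C5 should then close onto C2. Attack of C5 on C3 would leave electron-poor character on C6, and the methyl group could give no help there. The forecaster expected that the unsubstituted carbon to carbonyl carbon path would have the lower barrier. It thought that the methyl group would polarize the alkyne only weakly, and it expected a clear but limited gap.

Unless something else is named, an energy here is an electronic energy at ωB97M-V/def2-TZVP on geometries from B3LYP-D3(BJ)/def2-SVP in the gas phase, and a barrier is counted from the separated molecules. On the two barriers, the blind forecast that the unsubstituted carbon to carbonyl carbon path would have the lower barrier holds: the barrier in electronic energy above the separated molecules at ωB97M-V/def2-TZVP//B3LYP-D3(BJ)/def2-SVP in the gas phase on the unsubstituted carbon to carbonyl carbon path, 23.7 kcal/mol, is lower than that on the substituted carbon to carbonyl carbon path, 24.8 kcal/mol. The blind forecast of 4.0 kcal/mol for the gap by which the unsubstituted carbon to carbonyl carbon path would lie below the other, both barriers taken in electronic energy above the separated molecules at ωB97M-V/def2-TZVP//B3LYP-D3(BJ)/def2-SVP in the gas phase, came out 2.9 kcal/mol too large.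

What does each transition state look like? The substituted path comes to a saddle point with lengths of 2.58 Å for C2-C6 and 1.67 Å for C3-C5 at the transition state of the substituted carbon to carbonyl carbon path. The unsubstituted path shows lengths of 2.69 Å for C2-C5 and 1.63 Å for C3-C6 at the transition state of the unsubstituted carbon to carbonyl carbon path.

With both structures in view, the two paths can be set against each other: the barrier in electronic energy above the separated molecules at ωB97M-V/def2-TZVP//B3LYP-D3(BJ)/def2-SVP in the gas phase of the unsubstituted carbon to carbonyl carbon path lies 1.1 kcal/mol below that of the substituted carbon to carbonyl carbon path. In this calculation, the unsubstituted carbon to carbonyl carbon path is favoured over the substituted carbon to carbonyl carbon path, of the paths computed.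

What sets the two saddle points apart? Bond changes give a second measure beside the distances, and bond orders are Wiberg bond orders in the IAO basis, at B3LYP-D3(BJ)/def2-SVP. On the substituted path, at the transition state of the substituted carbon to carbonyl carbon path, C2-C6 is less advanced than C3-C5. Likewise, C3-C6 is further along than C2-C5 at the transition state of the unsubstituted carbon to carbonyl carbon path.

Taking the two new bonds as a pair, the mean share of their change in bond order that the two forming bonds have made at the transition state of the substituted carbon to carbonyl carbon path, 44%, and that at the transition state of the unsubstituted carbon to carbonyl carbon path, 44%, are about the same. How evenly do they share the work? The synchronicity at the transition state of the unsubstituted carbon to carbonyl carbon path, 0.49, is smaller than that at the transition state of the substituted carbon to carbonyl carbon path, 0.56. As for the place of each saddle point along its path, the transition state is central in both paths.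

The products come next: the reaction energy in electronic energy between the separate, relaxed molecules of the two sides at ωB97M-V/def2-TZVP//B3LYP-D3(BJ)/def2-SVP in the gas phase on the substituted carbon to carbonyl carbon path, -46.2 kcal/mol, is higher than that on the unsubstituted carbon to carbonyl carbon path, -47.8 kcal/mol.

A final comparison uses the method behind the geometries: the barrier in electronic energy above the separated molecules at B3LYP-D3(BJ)/def2-SVP in the gas phase on the substituted carbon to carbonyl carbon path, 18.7 kcal/mol, is higher than that on the unsubstituted carbon to carbonyl carbon path, 16.7 kcal/mol.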